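How high is the barrier in this step, and what does its transition state look like?

Let us begin with what the forecaster had. It could see the drawn structures and which bonds change, and it could see no number of the calculation. Here is the step as it saw it: `C[C@H:1]1[CH:9]=[C:3](c2cccc([N+](=O)[O-])c2)[CH2:5][N:4]=[N:8]1>>C/[CH:1]=[CH:9]\[C:3](c1cccc([N+](=O)[O-])c1)=[CH2:5].[N:4]#[N:8]`. As drawn, from left to right, this step is a retro-Diels-Alder loss of dinitrogen from a 3,6-dihydropyridazine to a diene.

Read the left side slowly, the way the forecaster could. The ring as drawn has six members. Walking round it from C1, you meet C9, C3, C5, N4 and N8, and then you are back at C1. C1 carries a methyl group and one hydrogen. C3 carries an aromatic ring with a nitro group on it. C5 is a methylene carbon. C9 and C3 share a double bond, and so do N4 and N8.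

Now the right side. Two bonds break, C1-N8 and C5-N4, and the two nitrogen atoms leave as dinitrogen. The four carbons stay joined as a chain. C1-C9 rises to a double bond, C3-C5 rises to a double bond, N4-N8 rises to a triple bond, and C9-C3 drops to a single bond.

From there the forecaster had to reason its way to numbers. The forecaster reasoned that dinitrogen would be an exceptionally stable fragment to release. It expected a strongly exergonic step with an early transition state. The forecaster pictured both breaking bonds as stretched only modestly at that point. The forecaster argued that the methyl group on C1 would stabilise partial positive character there better than at C5. It expected C1-N8 to be the longer of the two breaking bonds. The forecaster thought that conjugation of the aromatic ring on C3 with the forming diene would ease the climb slightly. From all this it guessed a figure for the barrier and one for each of the two lengths.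

With the forecast laid out, we can turn to the calculation. The level is ωB97M-V/def2-TZVP//B3LYP-D3(BJ)/def2-SVP in the gas phase and the energies are given in free energy (harmonic, 1 M), unless something else is named; a barrier is counted from the reactant at its lowest located minimum.

Take the energies of the step in turn. Between its two ends the calculation has a reaction energy in free energy (harmonic, 1 M) between the separate, relaxed molecules of the two sides at ωB97M-V/def2-TZVP//B3LYP-D3(BJ)/def2-SVP in the gas phase that comes to -46.2 kcal/mol. For the climb itself it finds a barrier in free energy (harmonic, 1 M) above the reactant at its lowest located minimum at ωB97M-V/def2-TZVP//B3LYP-D3(BJ)/def2-SVP in the gas phase that comes to 15.7 kcal/mol. The blind forecast of 23.0 kcal/mol for the barrier in free energy (harmonic, 1 M) above the reactant at its lowest located minimum at ωB97M-V/def2-TZVP//B3LYP-D3(BJ)/def2-SVP in the gas phase was 7.3 kcal/mol too high.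

Next, the saddle point itself, which has a single imaginary frequency of 542i cm-1. The path runs in one stage. Of the stretching of the two breaking bonds in the imaginary mode, C1-N8 makes up 51%.

Now follow each breaking bond in turn. The ring starts with C1-N8 measuring 1.50 Å at the reactant end of the path, and the optimised saddle point has C1-N8 measuring 1.89 Å at the transition state. The forecast of 2.25 Å for C1-N8 was 0.36 Å too long. On the other side of the ring the start is C5-N4 measuring 1.50 Å at the reactant end of the path, and the saddle point has C5-N4 measuring 1.82 Å at the transition state. The forecast of 2.10 Å for C5-N4 was 0.28 Å too long. C1-N8 at the transition state, 1.89 Å, is longer than C5-N4, 1.82 Å.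

Lengths are one measure, and a second one helps. By bond order is meant the Wiberg bond order in the IAO basis, by charge the IAO charge, at B3LYP-D3(BJ)/def2-SVP. The two breaking bonds show C1-N8 with a bond order of 0.53 at the transition state and C5-N4 with a bond order of 0.59. In the carbon chain we find C1-C9 with a bond order of 1.28, C3-C5 with a bond order of 1.25 and C9-C3 with a bond order of 1.51. The nitrogen pair has N4-N8 with a bond order of 2.38.

Put those on a common scale. C1-N8 stands at 44% of its change in bond order, and C5-N4 stands at 39% of its change in bond order. C1-N8 and C5-N4 are about equally far along at the transition state. On average the two breaking bonds stand at 42% of their change in bond order at the transition state.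

Where on the path does that leave the transition state? The blind forecast that the transition state would be early does not hold: the transition state is central.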